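`COC(=O)[C@:5]1([N+:8](=[O:4])[O-:7])CCCCC[CH2:3]1`

The reactant carries two groups on one ring carbon, C5: a nitro group, with N8 formally positive and O7 formally negative, and a methyl ester group. The ring drawn in the reactant has seven members. Next to C5 stands C3, a ring methylene carbon, and one of its two hydrogens is named H3. The reaction is drawn as `COC(=O)[C@:5]1([N+:8](=[O:4])[O-:7])CCCCC[CH2:3]1>>COC(=O)[C:5]1=[CH:3]CCCCC1.[N:8](=[O:4])[OH:7]`. As drawn, from left to right, this step is a five-centre loss of nitrous acid from a nitroalkane. Reading the two sides of the drawing, H3 leaves C3 and ends on O7: H3-C3 breaks, H3-O7 forms, and C5-N8 breaks. C3-C5 rises to a double bond, and the ester group stays on C5.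

The saddle point and the minima on both sides were optimised at B3LYP-D3(BJ)/def2-SVP; each other level discussed here is a single point on those geometries. The transition state has the s-cis shape: the oxygen of the non-reacting carbonyl group on C5 stands on the same side of its bond to C5 as the forming double bond C3-C5. How high does the saddle point stand over the reactant, what does the reaction energy come to, and how far do these numbers differ from one level to another?

Here the level is B3LYP-D3(BJ)/def2-SVP in the gas phase, energies are told in electronic energy and a barrier is measured from the reactant at its lowest located minimum, save where something else is named. For the geometry's own level, the calculation finds a barrier of 38.4 kcal/mol above the reactant at its lowest located minimum, in electronic energy at B3LYP-D3(BJ)/def2-SVP in the gas phase. The two sides of the step are separated by a 19.4 kcal/mol reaction energy between the separate, relaxed molecules of the two sides, in electronic energy at B3LYP-D3(BJ)/def2-SVP in the gas phase.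

Next comes B3LYP/def2-SVP, which keeps the basis set and leaves the dispersion term out of the energy. The saddle point then stands at a barrier of 38.2 kcal/mol above the reactant at its lowest located minimum, in electronic energy at B3LYP/def2-SVP//B3LYP-D3(BJ)/def2-SVP in the gas phase. For the two sides, this single point yields a 12.9 kcal/mol reaction energy between the separate, relaxed molecules of the two sides, in electronic energy at B3LYP/def2-SVP//B3LYP-D3(BJ)/def2-SVP in the gas phase. At B3LYP-D3(BJ)/def2-SVP, in electronic energy, the D3(BJ) dispersion term moves the barrier, counted from the reactant at its lowest located minimum, by 0.2 kcal/mol: the two values count as about the same.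

The following single point keeps the functional of the geometry's own level and changes the basis set. Its result for the saddle point is a barrier of 36.9 kcal/mol above the reactant at its lowest located minimum, in electronic energy at B3LYP-D3(BJ)/def2-TZVP//B3LYP-D3(BJ)/def2-SVP in the gas phase. The same single point gives a 12.4 kcal/mol reaction energy between the separate, relaxed molecules of the two sides, in electronic energy at B3LYP-D3(BJ)/def2-TZVP//B3LYP-D3(BJ)/def2-SVP in the gas phase. Set against B3LYP-D3(BJ)/def2-SVP, B3LYP-D3(BJ)/def2-TZVP//B3LYP-D3(BJ)/def2-SVP lowers the barrier, counted from the reactant at its lowest located minimum, by 1.5 kcal/mol; both barriers are in electronic energy in the gas phase.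

The remaining single point changes functional and basis set alike. For the saddle point it returns a barrier of 45.0 kcal/mol above the reactant at its lowest located minimum, in electronic energy at M06-2X/6-311+G(d,p)//B3LYP-D3(BJ)/def2-SVP in the gas phase. Between the two sides of the step it places a 16.5 kcal/mol reaction energy between the separate, relaxed molecules of the two sides, in electronic energy at M06-2X/6-311+G(d,p)//B3LYP-D3(BJ)/def2-SVP in the gas phase. Set against B3LYP-D3(BJ)/def2-SVP, M06-2X/6-311+G(d,p)//B3LYP-D3(BJ)/def2-SVP raises the barrier, counted from the reactant at its lowest located minimum, by 6.6 kcal/mol; both barriers are in electronic energy in the gas phase.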